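`O=[C:5]([N:7]=[N+:4]=[N-:8])[C:1]1(C2OCCO2)CCC1>>[N:8]#[N:4].O=[C:5]=[N:7][C:1]1(C2OCCO2)CCC1`

`O=[C:5]([N:7]=[N+:4]=[N-:8])[C:1]1(c2ccccc2Cl)CCC1>>[N:8]#[N:4].O=[C:5]=[N:7][C:1]1(c2ccccc2Cl)CCC1`

The pair shown is made of two reactions of a single class: each time, from left to right as drawn, a Curtius rearrangement.

The 1,3-dioxolan-2-yl member and the 2-chlorophenyl member differ in one group, the one on C1. In the 1,3-dioxolan-2-yl member that group is a five-membered ring with two oxygens, joined to C1 through the ring carbon between them. In the 2-chlorophenyl member it is a benzene ring joined directly to C1, with a chlorine on the ring carbon next to the point of attachment.

On the left-hand side of each reaction stands one molecule, an acyl azide: C1, a carbon of a cyclobutane ring, carries the carbonyl carbon C5, and C5 carries the azide chain N7, N4, N8. On the right-hand side stand two molecules: the nitrogen molecule made of N4 and N8, and an isocyanate in which C1 carries N7 and N7 carries C5.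

The bond changes are the same in both members. C1-N7 forms. C1-C5 breaks, and N7-N4 breaks. C5-N7 rises to a double bond. N4-N8, drawn double on the left-hand side, is a triple bond on the right-hand side.

The changed group stands on C1 on both sides of each reaction, directly on an atom whose bonds change.

In the solvent model no structure is relaxed again: reactants and products stand as optimised in the gas phase; both reaction energies are defined alike: the difference between the separate, relaxed molecules of the two sides, with the left-hand side subtracted; which member has the lower, that is the more negative, reaction energy is said only for differences above 1.0 kcal/mol; what is compared throughout is the electronic reaction energy at B3LYP-D3(BJ)/def2-SVP.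

In the gas phase the 1,3-dioxolan-2-yl member shows a reaction energy of -48.7 kcal/mol, the 2-chlorophenyl member one of -44.2 kcal/mol: the 1,3-dioxolan-2-yl member is lower in reaction energy by 4.5 kcal/mol.

In a conductor-like polarizable continuum model of acetonitrile, -47.3 kcal/mol is computed as the reaction energy of the 1,3-dioxolan-2-yl member, -43.3 kcal/mol as that of the 2-chlorophenyl member: a difference of 4.0 kcal/mol, and the 1,3-dioxolan-2-yl member lies lower.

On paper, the 2-chlorophenyl member's reaction forwards and the 1,3-dioxolan-2-yl member's backwards add up to an exchange, whose energy is the 2-chlorophenyl member's reaction energy less the 1,3-dioxolan-2-yl member's.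

The step from the gas phase to the conductor-like model of acetonitrile changes the reaction energy of the 1,3-dioxolan-2-yl member by +1.4 kcal/mol and that of the 2-chlorophenyl member by +0.9 kcal/mol; with its sign, the difference is +4.5 kcal/mol before and +4.0 kcal/mol after the change, 0.5 kcal/mol apart.

Within the class (297 counted pairs from 203 reactions), by size, reaction energies shift by 0.6 kcal/mol in the median and differences change by 0.4 kcal/mol; eight in ten differences change by no more than 0.9 kcal/mol; of 148 pairs with a lower member in the gas phase, that member is still the lower in the conductor-like model of acetonitrile in 124, the other one in none, and the call is too close in 24; this pair is one of the pairs counted for the class.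

In the case of one more pair from this class, take the difference as it stands in the gas phase and use that value in the conductor-like model of acetonitrile: eight pairs out of ten stay within 0.9 kcal/mol; the ranking is kept in 124 of 148 ranked pairs; one reaction energy alone shifts by 0.6 kcal/mol in the median, more than the 0.4 kcal/mol of a difference but short of double; whether the continuum model is right in itself, these counts do not say.

For this pair the rule is off by 0.5 kcal/mol, a miss within the 0.9 kcal/mol that covers eight pairs in ten; in the gas phase as in the conductor-like model of acetonitrile, the lower reaction energy belongs to the 1,3-dioxolan-2-yl member.

How often such an estimate holds was counted on some computed cases of the class; for further cases it may hold less often.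

For steps of this kind the more reliable ωB97M-V/def2-TZVP puts the gas-phase reaction energy about 9 kcal/mol lower than B3LYP-D3(BJ)/def2-SVP does.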